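The bonds to settle in `COC[C:6]#[N+:7][N-:3][CH:4]=[CH2:1]>>COC[C:6]1=[N:7][N:3]=[CH:4][CH2:1]1` are these: C6-C1 forms and closes the ring, C4-C1 drops to a single bond, N3-C4 rises to a double bond, and C6-N7 goes from a drawn triple bond to a drawn double bond. C1 is the methylene end of the vinyl group on N3, and C6 is the carbon carrying the methoxymethyl chain. In the reactant N7 bears the plus charge and N3 the minus charge, and the product is drawn with both neutral. That product holds a five-membered ring with two nitrogens side by side.

The step drawn here, read from left to right, is a 1,5-electrocyclisation of an N-vinyl nitrile imine.

How high is the climb to the saddle point? And when somebody quotes me "the barrier", which number have I been handed: what happens to it as the kind of energy changes, and where does the count start? To have one footing for all this: barriers are counted from the reactant at its lowest located minimum; unless something else is named they are given in electronic energy, in the gas phase, at ωB97M-V/def2-TZVP//B3LYP-D3(BJ)/def2-SVP. On that footing the calculation gives a barrier in electronic energy above the reactant at its lowest located minimum at ωB97M-V/def2-TZVP//B3LYP-D3(BJ)/def2-SVP in the gas phase that comes to 13.3 kcal/mol.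

Now I go through the kinds of energy one at a time. Zero-point energy is the next rung, and there the step has a barrier in electronic energy with zero-point energy above the reactant at its lowest located minimum at ωB97M-V/def2-TZVP//B3LYP-D3(BJ)/def2-SVP in the gas phase that comes to 12.7 kcal/mol. Going from electronic energy to electronic energy with zero-point energy at B3LYP-D3(BJ)/def2-SVP in the gas phase moves the barrier, counted from the reactant at its lowest located minimum, by 0.6 kcal/mol, which counts as about the same.

The enthalpy of activation is the heat content of the saddle point minus that of the starting molecule, the heat you must put in at constant pressure to reach the top. For this step the calculation has a barrier in enthalpy above the reactant at its lowest located minimum at ωB97M-V/def2-TZVP//B3LYP-D3(BJ)/def2-SVP in the gas phase that comes to 11.9 kcal/mol. Going from electronic energy to enthalpy at B3LYP-D3(BJ)/def2-SVP in the gas phase lowers the barrier, counted from the reactant at its lowest located minimum, by 1.4 kcal/mol.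

Free energy comes next, and the plain harmonic treatment yields a barrier in free energy (harmonic, 1 atm) above the reactant at its lowest located minimum at ωB97M-V/def2-TZVP//B3LYP-D3(BJ)/def2-SVP in the gas phase that comes to 14.0 kcal/mol. Handling the low modes by Grimme's recipe yields a barrier in free energy (low modes after Grimme, 1 atm) above the reactant at its lowest located minimum at ωB97M-V/def2-TZVP//B3LYP-D3(BJ)/def2-SVP in the gas phase that comes to 13.6 kcal/mol. The standard state is the last switch on the panel, and with harmonic modes the step then shows a barrier in free energy (harmonic, 1 M) above the reactant at its lowest located minimum at ωB97M-V/def2-TZVP//B3LYP-D3(BJ)/def2-SVP in the gas phase that comes to 14.0 kcal/mol. With the Grimme recipe, that switch gives a barrier in free energy (low modes after Grimme, 1 M) above the reactant at its lowest located minimum at ωB97M-V/def2-TZVP//B3LYP-D3(BJ)/def2-SVP in the gas phase that comes to 13.6 kcal/mol.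

Where does the count start? One molecule does all the reacting here. The minimum at the reactant end of the path is a starting point of its own, and from it the calculation reports a barrier in electronic energy above the minimum at the reactant end of the path at ωB97M-V/def2-TZVP//B3LYP-D3(BJ)/def2-SVP in the gas phase that comes to 13.3 kcal/mol.

Where does the step lead? The step shows a -37.5 kcal/mol reaction energy in electronic energy between the minima at the two ends of the path at B3LYP-D3(BJ)/def2-SVP in the gas phase. The step has a -49.3 kcal/mol reaction energy in electronic energy between the minima at the two ends of the path at ωB97M-V/def2-TZVP//B3LYP-D3(BJ)/def2-SVP in the gas phase.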